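Begin with what the forecaster could see, and what it could not. It had the structures, the two bonds that change, the level and the medium, and it had no number from the calculation. You can look at the same thing now: `COc1c(C(=O)NCC[N:2]([C@@H](c2ccccc2)C)C)cc(c(c1)N)Cl.[Br:7][CH2:4]C=C>>C=C[CH2:4][N@+:2](C)(CCNC(=O)c1cc(Cl)c(N)cc1OC)[C@H](C)c1ccccc1.[Br-:7]`. As drawn, the step is an SN2 attack on an alkyl halide by a tertiary amine.

What can you read off the drawing? N2 carries a methyl group, a carbon bearing a methyl group and a phenyl ring, and a chain that ends at the amide nitrogen. C4 is the methylene carbon between the vinyl group and Br7. N2-C4 forms and C4-Br7 breaks. In the product N2 carries four carbon groups and a positive charge, and Br7 is a bromide ion.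

So how high is the barrier? The forecaster reasoned that the vinyl group next to C4 would lower it. It thought bromide a good leaving group with a weak carbon-bromine bond. The forecaster judged that the three groups on N2 would cost some energy. It reasoned that the amide hydrogen could reach the departing bromide, and that this contact should steady the anion. The forecaster concluded that the vinyl group and the amide contact should outweigh the cost at N2.

And the two changing bonds? The forecaster expected C4-Br7 to be clearly stretched beyond its normal length and N2-C4 to stay above its final length. It reasoned that the bromide contact would favour a longer C4-Br7, and that the groups on N2 should keep N2-C4 from shortening much.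

Now turn to the calculation. The neural network potential OrbMol v2 supplied the energies and coordinates. Numbers mean gas-phase electronic energy, measured from the separated molecules, where nothing else is named.

Where does the energy of the transition state come out? The calculation arrives at a barrier of 16.5 kcal/mol. The blind forecast of 13.0 kcal/mol for the barrier came out 3.5 kcal/mol too low. The path was followed from a single starting conformer.

What does that structure look like? Charges and Wiberg bond orders come from GFN2-xTB. In the optimised saddle point you read an N2-C4 bond order of 0.33 in the transition state and a C4-Br7 bond order of 0.44. Around C4 you find an angle N2-C4-Br7 of 158° at the saddle.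

Now the lengths, one bond at a time. In the product you have an N2-C4 length of 1.54 Å at the end of the path, and the saddle point shows N2-C4 of length 2.07 Å in the transition state. The forecast of 2.05 Å for N2-C4 ended up 0.02 Å too short.

What about the bond to bromine? The allyl bromide has C4-Br7 measuring 1.97 Å at the reactant end of the path, and the saddle point shows C4-Br7 measuring 2.61 Å in the transition state. The forecast of 2.50 Å for C4-Br7 ended up 0.11 Å too short. The potential aims to copy ωB97M-V in def2-TZVPD.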